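The ring in which the bonds change holds five atoms, and the reaction as drawn names them: `Brc1ccc(/[CH:3]=[S+:2]/[O-:9])cc1.C[C:7]#[C:8]Br>>C[C:7]1=[C:8](Br)[C@H:3](c2ccc(Br)cc2)[S:2][O:9]1`. They are C3, S2 and O9 of the sulfine, with C7 and C8 of the alkyne. C3 carries the bromophenyl group, C7 the methyl group and C8 the bromine. Two bonds form: C3-C8 forms, and O9-C7 forms. C3-S2 drops to a single bond, and C8-C7, triple in the alkyne, is a double bond in the product. As drawn, from left to right, this step is a 1,3-dipolar cycloaddition of a sulfine (a thiocarbonyl oxide) to an alkyne.

How high is the saddle point of this ring closure? The level is ωB97M-V/def2-TZVP//B3LYP-D3(BJ)/def2-SVP in the gas phase and the energies are given in electronic energy, unless something else is named; a barrier is counted from the separated molecules. Counted that way, the calculation arrives at a barrier of 17.8 kcal/mol in electronic energy above the separated molecules at ωB97M-V/def2-TZVP//B3LYP-D3(BJ)/def2-SVP in the gas phase.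

From where else can that climb be counted? Two partners offer two starting points: the separated molecules, and the complex that they form at the reactant end of the path. The same saddle point then carries a barrier of 23.6 kcal/mol in electronic energy above the complex of the two partners at ωB97M-V/def2-TZVP//B3LYP-D3(BJ)/def2-SVP in the gas phase.

How far apart do the two starting points lie on the level that produced the geometries? Counted from the complex of the two partners the barrier in electronic energy at B3LYP-D3(BJ)/def2-SVP in the gas phase is 9.0 kcal/mol higher than counted from the separated molecules. Keep basis-set superposition in mind: with a double-zeta basis, partners that sit close use each other's basis functions, so the complex and the saddle point both come out a few kcal/mol too low relative to the separated molecules.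

The structures stay as they are, and the method of the energy can still be exchanged. What does each method make of the same points on the path? On the geometries optimised at B3LYP-D3(BJ)/def2-SVP, the saddle point's and those of the minima on both sides, the barrier in electronic energy above the separated molecules in the gas phase comes to 8.3 kcal/mol at B3LYP-D3(BJ)/def2-SVP, 19.4 kcal/mol at M06-2X/def2-TZVP, 8.6 kcal/mol at PBE0-D3(BJ)/def2-SVP and 17.8 kcal/mol at ωB97M-V/def2-TZVP.

What shift does each exchange bring, set against the level of the geometries? In electronic energy in the gas phase, the change from B3LYP-D3(BJ)/def2-SVP to M06-2X/def2-TZVP//B3LYP-D3(BJ)/def2-SVP raises the barrier, counted from the separated molecules, by 11.1 kcal/mol. For the remaining method, in electronic energy in the gas phase, the change from B3LYP-D3(BJ)/def2-SVP to PBE0-D3(BJ)/def2-SVP//B3LYP-D3(BJ)/def2-SVP moves the barrier, counted from the separated molecules, by 0.3 kcal/mol, which counts as about the same.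

Where does the step lead? Its end is the ring of the product, which holds the sulfur and the oxygen side by side, with the bromine on the ring double bond. The step shows a -52.5 kcal/mol reaction energy in electronic energy between the minima at the two ends of the path at ωB97M-V/def2-TZVP//B3LYP-D3(BJ)/def2-SVP in the gas phase. The path also carries a -58.0 kcal/mol reaction energy in electronic energy between the minima at the two ends of the path at B3LYP-D3(BJ)/def2-SVP in the gas phase.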